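`C[C:8](=[O:1])[N:3](C)[SiH2:9]C1CC1>>C/[C:8]([O:1][SiH2:9]C1CC1)=[N:3]\C`

`C[C:8](=[O:1])[N:3](C)[SiH2:9]C(F)(F)F>>C/[C:8]([O:1][SiH2:9]C(F)(F)F)=[N:3]\C`

The two reactions drawn here belong to one class: read from left to right, each is a 1,3-shift of a silyl group from nitrogen to oxygen.

What stays the same in both reactions is the amide core. The carbonyl carbon C8 carries a methyl group, a double bond to O1 and a single bond to N3. N3 carries a methyl group of its own and the silicon atom Si9, and Si9 carries two hydrogens. Each starting molecule is therefore an amide with a silyl group on its nitrogen.

In the cyclopropyl member and the trifluoromethyl member alike, Si9-O1 forms and Si9-N3 breaks. N3-C8 rises to a double bond and C8-O1 drops to a single bond.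

The one group that is changed sits directly on Si9, the atom where a bond forms and a bond breaks. In the cyclopropyl member that group is a ring of three carbons, joined to Si9 through one ring carbon. In the trifluoromethyl member it is a single carbon bearing three fluorines.

Each product is a silyl imidate: O1 now carries Si9 with its two hydrogens and the changed group, and the methyl groups on C8 and N3 are where they were.

A gap is called only where it is larger than 1.0 kcal/mol; both media use one set of geometries, optimised in the gas phase; the zero of both barriers is the reactant at its lowest located minimum; the numbers compared are electronic energies at B3LYP-D3(BJ)/def2-SVP.

In the gas phase the barrier is 15.2 kcal/mol for the cyclopropyl member and 9.1 kcal/mol for the trifluoromethyl member; the gap is 6.1 kcal/mol, and the lower barrier is the trifluoromethyl member's.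

The cyclopropyl member comes to a barrier of 15.1 kcal/mol in a conductor-like polarizable continuum model of toluene, the trifluoromethyl member to one of 9.0 kcal/mol; between the two lies a gap of 6.1 kcal/mol, the trifluoromethyl member being the lower.

With the change of medium the cyclopropyl member's barrier moves by -0.1 kcal/mol and the trifluoromethyl member's by -0.1 kcal/mol: taken as the trifluoromethyl member's barrier less the cyclopropyl member's, the gap is -6.1 kcal/mol before the change and after, the same to the tenth.

Taking the counted pairs of the class together, 244 pairs of 171 reactions, the median size of a barrier's move is 0.4 kcal/mol, that of a gap's move 0.1 kcal/mol; 0.3 kcal/mol or less is the move of eight gaps in ten; counted over the 162 pairs whose gap is called in the gas phase: the same order in the conductor-like model of toluene in 155, the other order in none, too close to call in 7; this pair is one of those counted.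

If a further pair of this class is in question, the gap in the gas phase stands for the gap in the conductor-like model of toluene, give or take 0.3 kcal/mol in eight cases of ten; against a gap's 0.1 kcal/mol, a barrier's own median move is 0.4 kcal/mol: twice as much or more; these numbers leave aside how near the continuum model comes to the truth.

The gap of this pair moves by 0.0 kcal/mol, which lies within the 0.3 kcal/mol that covers eight cases of ten; the order of the two holds, with the trifluoromethyl member the lower in the gas phase as in the conductor-like model of toluene.

How often such an estimate holds was counted on some computed cases of the class; for further cases it may hold less often.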